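The forecaster thought at once of a ring closure in which a three-atom unit adds across a carbon-carbon double bond. It reasoned that both new bonds would form in a single step. That much would leave three things to estimate: the barrier, the two forming distances and the place of the saddle point on the way.

What do the drawn structures show? Here partner A is `C[N-:8][N+:5]#[C:3]C(C)=O`, which bears C3, N5 and N8, and partner B is `N#C/[CH:1]=[CH:9]/C#N`, which bears C1 and C9. In partner A the carbon C3 carries an acetyl group and the nitrogen N8 carries a methyl group, with N5 between them. In partner B each of the two alkene carbons carries a cyano group, and the two groups stand trans. The whole change is `CC(=O)[C:3]#[N+:5][N-:8]C.N#C/[CH:1]=[CH:9]/C#N>>CC(=O)[C:3]1=[N:5][N:8](C)[C@@H:9](C#N)[C@@H:1]1C#N`. C3-C1 forms and N8-C9 forms, and the product holds a ring of five atoms.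

How high should the barrier be? The forecaster reasoned that the two cyano groups would make the alkene a strong taker of electrons, so that donation from the three-atom unit into the alkene should be the main interaction. It argued that the acetyl group would pull down the filled orbital of that unit and should weaken the pairing somewhat. The forecaster concluded that the barrier should still be easy to cross, since it judged both molecules to be open to approach.

How long should the two forming bonds be? The forecaster expected the carbon-carbon contact to be the closer one, because it thought the acetyl group and the unlike ends of the unit would make the approach uneven. The nitrogen-carbon contact should, in the forecaster's view, be the longer of the two.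

Where on the way should the saddle point lie? The forecaster reasoned that two new single bonds would release much energy, so it expected the saddle point to come well before the bonds are half made.

Now to the optimised saddle point, where the reacting atoms form a ring of five atoms. For the carbon-carbon contact the structure has C3-C1 at 2.30 Å at the transition state. On this distance, the forecast of 2.25 Å for C3-C1 came out 0.05 Å too short, which counts as a hit.

The nitrogen-carbon contact comes next, and the same structure shows N8-C9 at 2.33 Å. The forecast of 2.45 Å for N8-C9 came out 0.12 Å too long, which counts as a hit.

What does the climb cost? A convention is needed for the energies: the level is ωB97M-V/def2-TZVP//B3LYP-D3(BJ)/def2-SVP in the gas phase and the energies are given in enthalpy, unless something else is named; a barrier is counted from the separated molecules. The calculation finds a barrier of 4.2 kcal/mol in enthalpy above the separated molecules at ωB97M-V/def2-TZVP//B3LYP-D3(BJ)/def2-SVP in the gas phase. For the height of the climb, the blind forecast of 11.0 kcal/mol for the barrier in enthalpy above the separated molecules at ωB97M-V/def2-TZVP//B3LYP-D3(BJ)/def2-SVP in the gas phase came out 6.8 kcal/mol too high.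

What lies on the other side? The ring closure ends with a reaction energy in enthalpy between the separate, relaxed molecules of the two sides at ωB97M-V/def2-TZVP//B3LYP-D3(BJ)/def2-SVP in the gas phase that comes to -63.5 kcal/mol.

How far have the bonds come at the saddle point? A word on the measure: by bond order is meant the Wiberg bond order in the IAO basis, by charge the IAO charge, at B3LYP-D3(BJ)/def2-SVP. By this measure C3-C1 has covered 25% of the way to its product bond order at the transition state, and N8-C9 has covered 22% of the way to its product bond order. Concerning the place of the saddle point on the way, the blind forecast that the transition state would be early holds: the saddle point is early.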